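Start with the drawing, `[CH:5]#[N+:1][S-:2].c1cc([C:6]2=[CH:3]CCC2)ccn1>>c1cc([C@:6]23CCC[C@H:3]2[CH:5]=[N:1][S:2]3)ccn1`, and see what sits on each reacting atom. On the left, C5 carries one hydrogen and nothing else besides N1. N1 bears the positive charge, and S2, bonded to N1, bears the negative one. What about the other molecule? It is a cyclopentene, a five-membered carbon ring with one double bond, C3-C6. C3 carries a hydrogen. C6 carries a pyridine ring, joined through the carbon opposite the ring nitrogen. Which atom goes to which? The product answers that: C5-C3 forms, and S2-C6 forms, so the sulfur lands on the carbon that bears the pyridine ring. C3-C6 drops to a single bond, and C5-N1 is drawn triple on the left and double on the right. The product holds a new five-membered ring beside the old one.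

The step drawn here, read from left to right, is a 1,3-dipolar cycloaddition of a nitrile sulfide to an alkene.

The saddle point of this step and the minima on both sides were optimised at B3LYP-D3(BJ)/def2-SVP, and every other level you meet here is a single point on those geometries. So you have two questions. How high is the barrier at each level? And what does going to another level do to the number from the geometry's own level?

Barriers are counted from the separated molecules; unless something else is named they are given in electronic energy, in the gas phase, at B3LYP-D3(BJ)/def2-SVP.

Take the shifts now, and begin with the level whose name differs from the geometry's own in the basis set alone: going from B3LYP-D3(BJ)/def2-SVP to B3LYP-D3(BJ)/6-31G(d)//B3LYP-D3(BJ)/def2-SVP, in electronic energy in the gas phase, moves the barrier, counted from the separated molecules, by 0.2 kcal/mol, which counts as about the same. Next, take a level that differs in functional and basis set alike: going from B3LYP-D3(BJ)/def2-SVP to PBE0-D3(BJ)/def2-TZVP//B3LYP-D3(BJ)/def2-SVP, in electronic energy in the gas phase, raises the barrier, counted from the separated molecules, by 2.2 kcal/mol.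

Three levels remain. All three carry one functional, each with its own basis set, and you take them one at a time. Going from B3LYP-D3(BJ)/def2-SVP to M06-2X/6-31G(d)//B3LYP-D3(BJ)/def2-SVP, in electronic energy in the gas phase, raises the barrier, counted from the separated molecules, by 5.1 kcal/mol. Within that series, going from B3LYP-D3(BJ)/def2-SVP to M06-2X/6-311+G(d,p)//B3LYP-D3(BJ)/def2-SVP, in electronic energy in the gas phase, raises the barrier, counted from the separated molecules, by 5.1 kcal/mol. To close the series, going from B3LYP-D3(BJ)/def2-SVP to M06-2X/def2-TZVP//B3LYP-D3(BJ)/def2-SVP, in electronic energy in the gas phase, raises the barrier, counted from the separated molecules, by 6.9 kcal/mol.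

Now for the barriers themselves, in the order you have just walked through. For this saddle point, the calculation starts you with a barrier in electronic energy above the separated molecules at B3LYP-D3(BJ)/def2-SVP in the gas phase that comes to 2.1 kcal/mol. Beside it stands a barrier in electronic energy above the separated molecules at B3LYP-D3(BJ)/6-31G(d)//B3LYP-D3(BJ)/def2-SVP in the gas phase that comes to 2.3 kcal/mol. The next level in the order brings a barrier in electronic energy above the separated molecules at PBE0-D3(BJ)/def2-TZVP//B3LYP-D3(BJ)/def2-SVP in the gas phase that comes to 4.3 kcal/mol. The series of three opens with a barrier in electronic energy above the separated molecules at M06-2X/6-31G(d)//B3LYP-D3(BJ)/def2-SVP in the gas phase that comes to 7.2 kcal/mol. Its second member gives a barrier in electronic energy above the separated molecules at M06-2X/6-311+G(d,p)//B3LYP-D3(BJ)/def2-SVP in the gas phase that comes to 7.2 kcal/mol. Its closing member gives a barrier in electronic energy above the separated molecules at M06-2X/def2-TZVP//B3LYP-D3(BJ)/def2-SVP in the gas phase that comes to 9.0 kcal/mol.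

And the two ends of the step? Each level has a number for those as well, and you can read them in the order you have used throughout. You begin with a reaction energy in electronic energy between the separate, relaxed molecules of the two sides at B3LYP-D3(BJ)/def2-SVP in the gas phase that comes to -44.0 kcal/mol. Beside it stands a reaction energy in electronic energy between the separate, relaxed molecules of the two sides at B3LYP-D3(BJ)/6-31G(d)//B3LYP-D3(BJ)/def2-SVP in the gas phase that comes to -45.1 kcal/mol. The next level brings a reaction energy in electronic energy between the separate, relaxed molecules of the two sides at PBE0-D3(BJ)/def2-TZVP//B3LYP-D3(BJ)/def2-SVP in the gas phase that comes to -51.0 kcal/mol. The series of three opens with a reaction energy in electronic energy between the separate, relaxed molecules of the two sides at M06-2X/6-31G(d)//B3LYP-D3(BJ)/def2-SVP in the gas phase that comes to -48.6 kcal/mol. Its second member gives a reaction energy in electronic energy between the separate, relaxed molecules of the two sides at M06-2X/6-311+G(d,p)//B3LYP-D3(BJ)/def2-SVP in the gas phase that comes to -47.4 kcal/mol. Its closing member gives a reaction energy in electronic energy between the separate, relaxed molecules of the two sides at M06-2X/def2-TZVP//B3LYP-D3(BJ)/def2-SVP in the gas phase that comes to -45.2 kcal/mol.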